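`Cl/[CH:5]=[CH:2]\[CH:1]=[CH2:4].O=C1CC[CH:6]=[C:8]1Br`

Student: When someone quotes "the barrier" of this cycloaddition, which number do they mean?

Tutor: Start with the bonds. Two new bonds have to be made: C4-C8 forms and C5-C6 forms. They join the ends of the diene `[CH2:4]=[CH:1]/[CH:2]=[CH:5]\Cl` to the ring alkene of `O=C1CC[CH:6]=[C:8]1Br`. In the drawn structures C4-C1 drops to a single bond, C2-C5 drops to a single bond, and C8-C6 drops to a single bond, while C1-C2 rises to a double bond. C5 carries the chlorine, C8 carries the bromine and sits next to the carbonyl carbon. At the transition state the reacting atoms form a ring of six atoms, and the approach is endo. The product is `O=C1CC[C@@H]2[C@@H](Cl)C=CC[C@]12Br`.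

That is one saddle point. How high does it lie, and above what? A height needs a convention, and here energies are given in electronic energy at ωB97M-V/def2-TZVP//B3LYP-D3(BJ)/def2-SVP in the gas phase, unless something else is named, and a barrier is counted from the separated molecules. On that footing the climb to the saddle point is a barrier in electronic energy above the separated molecules at ωB97M-V/def2-TZVP//B3LYP-D3(BJ)/def2-SVP in the gas phase that comes to 26.3 kcal/mol.

Now the starting point of the count. The two partners can meet and form a complex on the way to the saddle point, and that complex is a zero of its own. What does the same saddle point look like from there? The calculation finds a barrier in electronic energy above the complex of the two partners at ωB97M-V/def2-TZVP//B3LYP-D3(BJ)/def2-SVP in the gas phase that comes to 28.7 kcal/mol. The geometry's own level has its own distance between the two zeros: counted from the complex of the two partners the barrier in electronic energy at B3LYP-D3(BJ)/def2-SVP in the gas phase is 5.0 kcal/mol higher than counted from the separated molecules. One caution: in a basis of this size each partner borrows the other's basis functions once the two are close, which lowers the complex and the transition state by a few kcal/mol against the separated molecules (basis-set superposition).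

Next, the level of theory. The geometries stay as they are, and only the energy on top of them is evaluated again. What does each level give for this same climb? Set side by side, with the saddle point and the minima on both sides kept as optimised at B3LYP-D3(BJ)/def2-SVP, the barrier in electronic energy above the separated molecules in the gas phase comes to 18.6 kcal/mol at B3LYP-D3(BJ)/def2-SVP, 21.8 kcal/mol at PBE0-D3(BJ)/def2-TZVP, 23.9 kcal/mol at ωB97X-D/def2-SVP and 26.3 kcal/mol at ωB97M-V/def2-TZVP. Each of these can also be read as a shift against the level of the geometry. For one of them, in electronic energy in the gas phase, the change from B3LYP-D3(BJ)/def2-SVP to PBE0-D3(BJ)/def2-TZVP//B3LYP-D3(BJ)/def2-SVP raises the barrier, counted from the separated molecules, by 3.1 kcal/mol. For another, in electronic energy in the gas phase, the change from B3LYP-D3(BJ)/def2-SVP to ωB97X-D/def2-SVP//B3LYP-D3(BJ)/def2-SVP raises the barrier, counted from the separated molecules, by 5.3 kcal/mol.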